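Only the drawing is certain at the outset, so that comes first: `C1CCC(/[CH:1]=[CH:4]\[CH2:8][SiH3:9])C1>>C1CCC([C@H:1]([SiH3:9])[CH:4]=[CH2:8])C1`. On the left, Si9 carries three hydrogens and sits on the methylene carbon C8. C8 is joined to C4, which bears one hydrogen and is doubly bonded to C1. C1 bears one hydrogen and a cyclopentyl group. On the right, the silyl group sits on C1, next to that same cyclopentyl group, and C8 has become a terminal methylene end.

As drawn, from left to right, this step is a 1,3-silyl shift of an allylsilane.

The bookkeeping is plain. The new bond Si9-C1 forms and Si9-C8 breaks. C8-C4 rises to a double bond, and C4-C1 drops to a single bond. The drawing settles which atoms are joined, and it stops there. What remains to be known? How far is Si9 from each carbon at the saddle point, how much of each bond change has happened there, and what does the passage cost?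

Distances come first. The optimised saddle point has Si9-C1 at 2.35 Å and Si9-C8 at 2.35 Å at the transition state. For scale, the two ends of the path have Si9-C8 at 1.90 Å at the reactant end of the path and Si9-C1 at 1.91 Å at the product end of the path.

Do these lengths also say how far each bond has come? That takes a separate quantity. Here, the charges are IAO charges and the bond orders are of Wiberg's kind, in the IAO basis, at B3LYP-D3(BJ)/def2-SVP. The saddle point carries a bond order of 0.25 for Si9-C1 at the transition state and a bond order of 0.26 for Si9-C8. Which of the two has moved further? At the transition state, Si9-C1 is less advanced than Si9-C8. In numbers, Si9-C1 has covered 26% of the way to its product bond order at the transition state, and Si9-C8 has covered 74% of the way to its product bond order.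

And the carbon chain between them? It shows a bond order of 1.27 for C8-C4 and a bond order of 1.28 for C4-C1.

Where, then, does this structure lie between reactant and product? On average the two forming and breaking bonds stand at 50% of their change in bond order, and the saddle point is central. Does anything interrupt the passage? The path runs in one stage.

Does charge shift on the silicon during the passage? The calculation has a charge of 0.64 e on Si9 at the reactant end of the path and a charge of 0.74 e on Si9 at the transition state. What of the carbon that takes up the silyl group? Its pair of values is a charge of -0.15 e on C1 at the reactant end of the path and a charge of -0.27 e on C1 at the transition state.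

Only the energies are still open, and they need a stated convention: barriers are counted from the reactant at its lowest located minimum; unless something else is named they are given in free energy (harmonic, 1 atm), in the gas phase, at PBE0-D3(BJ)/def2-TZVP//B3LYP-D3(BJ)/def2-SVP. How high is the saddle point? The climb comes out as a 47.4 kcal/mol barrier in free energy (harmonic, 1 atm) above the reactant at its lowest located minimum at PBE0-D3(BJ)/def2-TZVP//B3LYP-D3(BJ)/def2-SVP in the gas phase. Where does the step end? The calculation finds a reaction energy of 3.2 kcal/mol in free energy (harmonic, 1 atm) between the separate, relaxed molecules of the two sides at PBE0-D3(BJ)/def2-TZVP//B3LYP-D3(BJ)/def2-SVP in the gas phase.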